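`C[C:8]1=[CH:1][C@@H:7](c2ccncc2)[O:5]1>>C[C:8](/[CH:1]=[CH:7]/c1ccncc1)=[O:5]`

`C[C:8]1=[CH:1][C@@H:7](Cc2ccccc2)[O:5]1>>C[C:8](/[CH:1]=[CH:7]/Cc1ccccc1)=[O:5]`

The two reactions drawn here belong to one class: read from left to right, each is a four-electron ring opening of a 2H-oxete.

What stays the same in the 4-pyridyl member and the benzyl member is the core: each starting molecule is built on a four-membered ring of one oxygen and three carbons, with one carbon-carbon double bond inside the ring. In both, the ring runs from O5 to C8, on to C1, on to C7 and back to O5. C8 carries a methyl group and is double-bonded to C1, while C7 is the saturated ring carbon, bearing one hydrogen and the group that varies. One bond breaks, O5-C7, and that opens the ring. No new bond forms. O5-C8 rises to a double bond, C1-C7 rises to a double bond, and C8-C1 drops to a single bond. The one changed group sits on C7, an atom that loses a bond: the 4-pyridyl member has a pyridine ring bound straight to C7 through the carbon opposite its nitrogen, and the benzyl member has a methylene linking a phenyl ring to C7. Each product is an open-chain methyl ketone with a trans alkene next to the carbonyl, and the changed group remains on C7.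

The geometries come from B3LYP-D3(BJ)/def2-SVP for both kinds of energy, the harmonic frequencies from the same level; the two barriers have one kind of zero: the reactant at its lowest located minimum; gaps of 1.0 kcal/mol or less are left uncalled; the level and the medium stay the same throughout: B3LYP-D3(BJ)/def2-SVP, in the gas phase; the zero-point-corrected energy is the electronic energy plus the zero-point energy of the harmonic vibrations.

The 4-pyridyl member's barrier stands at 19.9 kcal/mol and the benzyl member's at 25.1 kcal/mol in electronic energy: the two lie 5.2 kcal/mol apart, and the 4-pyridyl member has the lower barrier.

In the zero-point-corrected energy the calculation gives 18.5 kcal/mol for the 4-pyridyl member and 23.3 kcal/mol for the benzyl member; the 4-pyridyl member's is the lower by 4.8 kcal/mol.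

The change from electronic energy to the zero-point-corrected energy moves the 4-pyridyl member's barrier by -1.4 kcal/mol and the benzyl member's by -1.8 kcal/mol; the benzyl member's barrier less the 4-pyridyl member's makes a gap of +5.2 kcal/mol before the change and of +4.8 kcal/mol after, a move of 0.4 kcal/mol.

Taking the counted pairs of the class together, 368 pairs of 264 reactions, a barrier's move has a median size of 1.8 kcal/mol, a gap's move one of 0.1 kcal/mol, and eight of ten gaps move by no more than 0.3 kcal/mol; of the 296 pairs whose gap is called in electronic energy, the order is kept in the zero-point-corrected energy by 291, turned round by none and too close to call for 5; the count holds this pair too.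

For a further pair of this class, the gap in electronic energy stands for the gap in the zero-point-corrected energy, give or take 0.3 kcal/mol in eight cases of ten; the barriers themselves move at least twice as far: 1.8 kcal/mol in the median against 0.1 kcal/mol; what is counted is how the change of the kind of energy carries through a pair, not the error of the harmonic treatment.

This pair's own move of the gap, 0.4 kcal/mol, lies beyond the 0.3 kcal/mol of eight in ten; the 4-pyridyl member has the lower barrier in electronic energy and in the zero-point-corrected energy alike: the order holds.

How often such an estimate holds was counted on some computed cases of the class; for further cases it may hold less often.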